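`[O:1]=[CH2:8].[H]/N=[CH:3]\[CH:2]=C=C`

Two unsaturated groups sit next to the reacting atoms C3 and C2 in `[O:1]=[CH2:8].[H]/N=[CH:3]\[CH:2]=C=C>>[H]/N=[CH:3]\[O:1][CH2:8][CH:2]=C=C`: C3 carries an imine group, a double bond to a nitrogen with one hydrogen, and C2 is the substituted end of an allene, double-bonded to the central allene carbon. The other molecule, `[CH2:8]=[O:1]`, is formaldehyde, with C8 as its carbon and O1 as its oxygen. The steps of one class all share one pattern of changing bonds between the same elements; in this step a carbon-carbon bond forms, a carbon-oxygen bond forms, a carbon-carbon bond breaks and a carbon-oxygen double bond becomes a single bond; the members are steps that start from two molecules, taken from a public data set and computed anew. The class takes in which changing bonds share an atom and leaves out all else in a structure; in size the members go up to 10 non-hydrogen atoms. C3 and C2 are joined by a single bond, and each of them bears one hydrogen. C8 bears two hydrogens, and O1 is bonded to C8 alone. C3-C2 breaks. C8-C2 forms, joining the formaldehyde carbon to the allene end. C3-O1 forms, joining the formaldehyde oxygen to the imine carbon. C8-O1 drops to a single bond. At the saddle point the reacting atoms C2, C3, O1 and C8 form a ring of four atoms. The product `[H]/N=[CH:3]\[O:1][CH2:8][CH:2]=C=C` has two new single bonds: O1 now links C3 and C8, C3 bears the imine group, its hydrogen and O1, C8 bears O1, C2 and two hydrogens, and C2 bears C8, its hydrogen and the double bond to the central allene carbon. Both barriers count from the separated molecules, at B3LYP-D3(BJ)/def2-SVP, with geometries and harmonic frequencies of that level, as ideal gases at 298.15 K and 1 atm each; in this class two molecules meet at the saddle point. A Gibbs free energy of activation adds to the electronic barrier the changes in zero-point energy, thermal enthalpy and, times minus the temperature, entropy. A correction of +11.3 kcal/mol leads from this step's barrier of 65.2 kcal/mol in electronic energy to 76.5 kcal/mol in free energy. At the saddle point the two partners travel and tumble as one body; the free motion that is lost shows in the entropy term, +11.9 kcal/mol by itself. 72 of this class's steps give a median correction of +13.2 kcal/mol; their middle four fifths span +11.1 kcal/mol to +15.2 kcal/mol; the step told here lies inside that range. On a further step of the class add 13.2 kcal/mol to the electronic barrier and keep a margin of 2.1 kcal/mol: that held in at least four of five counted steps. Here: 65.2 kcal/mol plus 13.2 kcal/mol makes 78.4 kcal/mol, against 76.5 kcal/mol computed: 1.9 kcal/mol apart, inside the margin.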